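The question is which bonds change in the step `N[C:1](O)([OH:6])[C:7](O)=[CH2:2]>>N[C@@:1]1(O)[CH2:2][C:7]1(O)[OH:6]`, and how its barrier is to be stated. C1-C2 and C7-O6 have to be made, C1-O6 has to be broken, and C7-C2 drops to a single bond. In this step, as in every member of its class, a carbon-carbon bond forms, a carbon-oxygen bond forms, a carbon-oxygen bond breaks and a carbon-carbon double bond becomes a single bond; the members are steps that start from one molecule, all from a public data set and recomputed here. For the class it counts which bonds change and which of them share an atom, nothing else in the molecule; no member has more than 10 non-hydrogen atoms. The reactant is one open-chain molecule of three carbons. C1 is a saturated carbon bearing an amino group and two hydroxyl groups, and O6 is the oxygen of one of these two. C7, its neighbour, bears a hydroxyl group of its own and is double-bonded to C2, a terminal methylene carbon. In the reactant O6 is held by C1 and C2 by C7, so each new bond links one of these two carbons to the partner of the other. At the saddle point the reacting atoms C1, C2, C7 and O6 form a ring of four atoms. The product has a new three-membered carbon ring closed by C1, C2 and C7. C1 now bears the amino group and one hydroxyl group, C7 bears two hydroxyl groups, one of them O6, and C2 is a ring methylene. One level throughout, B3LYP-D3(BJ)/def2-SVP, gas phase, geometries and harmonic frequencies included; in this class one molecule passes through the saddle point; each barrier is taken from the minimum at the reactant end of the path. No vibration is ever at rest; what all of them keep at absolute zero is the zero-point energy, and its change enters the barrier. In electronic energy the barrier is 52.2 kcal/mol, with zero-point energy 49.8 kcal/mol: this step's correction comes to -2.4 kcal/mol. Four in five of 120 counted steps of the class show a correction from -3.4 kcal/mol to -1.7 kcal/mol, median -2.5 kcal/mol; this step's correction lies inside that range. On a further step of the class take 2.5 kcal/mol off the electronic barrier and keep a margin of 0.9 kcal/mol: that held in at least four of five counted steps. Checked on this step itself: 49.7 kcal/mol from the rule, 49.8 kcal/mol from the calculation, a distance of 0.1 kcal/mol, inside the margin.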